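Which bonds form and which break in the first reaction, `C/C=C(N)/[CH:4]=[N:2]\C.[H][H]>>C/C=C(\N)[CH2:4][NH:2]C`? Two bonds form: C4-Ha forms and N2-Hb forms. One bond breaks: Hb-Ha breaks. The remaining change lies on the imine double bond: C4-N2 drops to a single bond.

The molecule that takes up the hydrogen atoms is an open chain. N2 carries a methyl group. C4 carries one hydrogen and is joined to a carbon bearing an amino group. That carbon is double-bonded to a further carbon, which bears a methyl group. The chain therefore holds a carbon-carbon double bond and a carbon-nitrogen double bond, linked through C4. The partner is a plain hydrogen molecule, with Hb and Ha as its atoms.

Now the atoms one at a time. C4 holds one hydrogen at the start and two at the end, Ha being the new one. N2 has two neighbours at the start, C4 and the methyl carbon, and gains Hb as a third. Hb and Ha, bonded to each other at the start, end on neighbouring heavy atoms. The product is a secondary amine with a methylene group at C4. The amino group, the carbon-carbon double bond and both methyl groups stand unchanged in it. At the transition state the reacting atoms C4, N2, Hb and Ha form a ring of four atoms.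

And in the second reaction, `C/[N:10]=[N:1]\O.O=[CH:8][OH:12]>>C[N:10]([N:1](O)[CH:8]=O)[OH:12]`, which bonds change? Two bonds form: N1-C8 forms and N10-O12 forms. One bond breaks: C8-O12 breaks. The double bond between the two nitrogens changes as well: N1-N10 drops to a single bond.

Here the one molecule is a short chain built on that nitrogen pair: N1 carries a hydroxy group and N10 carries a methyl group. The partner is formic acid. Its carbon, C8, carries a carbonyl oxygen, a hydrogen and the hydroxy oxygen O12.

Again the atoms one at a time. C8 has three neighbours at the start and three at the end: it keeps its carbonyl oxygen and its hydrogen, and exchanges O12 for N1. O12 keeps its hydrogen and exchanges C8 for N10. N1 has two neighbours at the start, N10 and its hydroxy oxygen, and gains C8 as a third. N10 has two neighbours at the start, N1 and the methyl carbon, and gains O12 as a third. The product has a formyl group and a hydroxy group on N1, and a methyl group and a hydroxy group on N10. At the transition state the reacting atoms N1, N10, O12 and C8 form a ring of four atoms.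

Side by side, the two drawings share a plan. In each, a double bond between two heavy atoms drops to a single bond, a bond of the partner breaks, and the two atoms of that broken bond end on the two atoms of the former double bond. Every molecule drawn is an open chain, and no atom in either drawing carries a formal charge.

The drawings also part in many places. The double bond that changes joins carbon to nitrogen in the first reaction and nitrogen to nitrogen in the second. The bond that breaks joins two hydrogens in the first reaction and carbon to oxygen in the second. The partner in the first reaction has no further atoms, while formic acid brings a carbonyl group that stands unchanged in the product of the second reaction.

Counting the atoms at the ends of the changing bonds, one or more of the bonds that form or break in the first reaction end at a hydrogen atom, in the second reaction none does; both start from two molecules and end as one; the two are paired because their electronic barriers lie within 5.0 kcal/mol, their heavy atoms within three, they share no molecule and are not of one class.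

The level is ωB97M-V/def2-TZVP on geometries from B3LYP-D3(BJ)/def2-SVP in the gas phase throughout; each barrier is counted from the separated molecules. A frequency calculation at B3LYP-D3(BJ)/def2-SVP gives the zero-point and thermal terms; the temperature is 298.15 K.

From electronic energy to free energy, the first reaction's barrier in kcal/mol reads 75.3 (electronic energy), 77.6 (zero-point energy added), 75.8 (enthalpy), 84.7 (free energy, harmonic, 1 atm), 82.8 (free energy, low modes after Grimme, 1 M).

The second reaction's barrier in kcal/mol: electronic energy 73.5; with zero-point energy 73.7; enthalpy 72.8; free energy (harmonic, 1 atm) 86.0; free energy (low modes after Grimme, 1 M) 84.2.

Moving the standard state from 1 atm to 1 M lowers both free-energy barriers by 1.9 kcal/mol at 298.15 K (RT ln 24.46): in each reaction two molecules become one saddle point. The low modes' treatment after Grimme moves the first reaction's barrier by about 0.0 and the second's by about 0.0 kcal/mol in the last step, apart from the standard state.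

In electronic energy the first reaction's barrier is the higher by 1.8 kcal/mol; in free energy (low modes after Grimme, 1 M) the second reaction's is, by 1.4 kcal/mol: the order has turned round.

Zero-point energy gives +2.1, the step to enthalpy -0.9, the step to free energy -4.3 and the last step -0.1 kcal/mol to the first reaction's barrier less the second's; a plus raises the first reaction's barrier against the second's.

The largest of the four parts is that of the step to free energy; in 42 of every 100 pairs of this kind (a hydrogen at the changing bonds in one reaction alone; both from two molecules to one) chosen as this one is, computed alike, in which one step leads at all, the same step leads; the step to free energy and zero-point energy pull against each other.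

Going from enthalpy to free energy (harmonic, 1 atm) moves the second reaction's barrier by +13.2 and the first reaction's by +8.9 kcal/mol: the second reaction's step is the higher by 4.3 kcal/mol.

The first reaction's step from enthalpy to free energy (harmonic, 1 atm), +8.9 kcal/mol, by its parts: +8.4 from translation, +0.9 from rotation, -0.4 kcal/mol from vibrations.

The second reaction's step from enthalpy to free energy (harmonic, 1 atm), +13.2 kcal/mol, by its parts: +10.6 from translation, +5.2 from rotation, -2.6 kcal/mol from vibrations.

The gap between the two steps comes from the motion of whole molecules (translation and rotation), 6.5 kcal/mol; 2.2 kcal/mol of it is taken back by the vibrations; the larger of the two differences comes from the motion of whole molecules in 82 of 100 pairs of this kind in which this step leads.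

In 67 of 100 pairs of this kind the zero-point step is the lower where a hydrogen is among the atoms whose bonds form or break; in this pair it is the other way round; here every pair of the kind is counted, whichever step leads, and only the two zero-point steps are compared.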